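Two bonds have to be made and one has to be broken in `C=[CH:9]OC(=O)O.O=[C:8]=[O:3]>>C=[C:9](OC(=O)O)[C:8](=O)[OH:3]`: C8-C9 and O3-H9 form, and C9-H9 breaks. What is called its class here: steps of two public data sets, computed anew, whose bonds form, break and change in order between the same elements and in the same pattern as this one's.

What are you looking at on the left of the arrow? The molecule `C=[CH:9]OC(=O)O` is vinyl hydrogen carbonate. Its carbonate carbon carries a carbonyl oxygen, a hydroxyl group and an oxygen that joins it to a vinyl group. The reacting carbon, C9, is the inner carbon of that vinyl group. Count its neighbours and you find three: the methylene end through a double bond, the carbonate oxygen through a single bond, and H9. The partner `O=[C:8]=[O:3]` is carbon dioxide, with C8 in the middle, double-bonded to O3 and to a second oxygen.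

So where does H9 go? It passes from C9 to O3, a transfer from carbon to oxygen, and in the same step C9 takes C8 as a new neighbour. The C8-O3 bond drops to a single bond. At the saddle point, C9, C8, O3 and H9 form a ring of four atoms.

What is new in the product `C=[C:9](OC(=O)O)[C:8](=O)[OH:3]`? C9 now bears a carboxylic acid group in the place of H9, with C8 as the acid carbon and O3 as its hydroxyl oxygen, which now bears H9. The methylene end and the carbonate oxygen stand on C9 as they did in the vinyl group.

Both barriers are electronic energies in the gas phase, counted from the separated molecules, on geometries from B3LYP-D3(BJ)/def2-SVP. Between B3LYP/def2-SVP and B3LYP-D3(BJ)/def2-SVP this step's barrier moves by -3.8 kcal/mol: from 78.9 kcal/mol to 75.1 kcal/mol. Among the 89 steps of its class computed alike the median move is -4.8 kcal/mol; between -6.6 kcal/mol and -3.8 kcal/mol lie eight of ten: this step lies at the upper edge of that span. The barrier at B3LYP/def2-SVP with the class's median added came within 1.8 kcal/mol of the barrier at B3LYP-D3(BJ)/def2-SVP in eight of ten or more of these steps: allow for as much on a next step of the class. On this step itself 78.9 kcal/mol with the median added gives 74.1 kcal/mol, 1.0 kcal/mol from the 75.1 kcal/mol at B3LYP-D3(BJ)/def2-SVP: within that allowance; without the median added the miss is 3.8 kcal/mol; this step is itself among the 89 steps counted.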